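You asked: from one and the same molecule, how do the chair and boat paths of this rearrangement compare?

Let us begin with what the two paths share. Both leave from `Clc1cccc(/[CH:2]=[CH:9]\[O:5][CH2:4][CH:6]=[CH2:7])c1`. Read it along its chain. C2 carries the ring with the chlorine and is double-bonded to C9. C9 is joined to O5, O5 to C4, C4 to C6, and C6 is double-bonded to the terminal carbon C7. Written out for the boat path, the change is `Clc1cccc(/[CH:2]=[CH:9]\[O:5][CH2:4][CH:6]=[CH2:7])c1>>Clc1cccc([C@@H:2]([CH2:7][CH:6]=[CH2:4])[CH:9]=[O:5])c1`.

Now look at which bonds must change. C2-C7 forms as a new bond, and O5-C4 breaks. C9-O5 rises to a double bond, and C4-C6 rises to a double bond. C2-C9 drops to a single bond, and C6-C7 drops to a single bond. In the product, C2 is a saturated carbon that carries the ring, a hydrogen, C7 and the aldehyde carbon C9. O5 is the carbonyl oxygen on C9, and C4 is the terminal carbon of the new double bond to C6. The three-carbon piece C4, C6, C7 has moved from O5 to C2, held by C4 at the start and by C7 at the end.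

The bond changes are the same on both paths, and so is the size of the ring at the transition state: C2, C9, O5, C4, C6 and C7 make a ring of six atoms. Where, then, do the paths part? In the shape of that ring: one transition state is a boat, the other a chair. The drawn products part too: the boat path ends at `[CH2:4]=[CH:6][CH2:7][C@@H:2]([CH:9]=[O:5])c1cccc(Cl)c1`, the chair path at `[CH2:4]=[CH:6][CH2:7][C@H:2]([CH:9]=[O:5])c1cccc(Cl)c1`, and these two differ in the handedness drawn at C2.

That leaves three questions. What has happened to the bonds at each transition state? How high is each barrier? And what sets the two transition states apart?

We need a measure for the bonds, and here it is this: bond orders are Wiberg bond orders in the IAO basis, at B3LYP-D3(BJ)/def2-SVP. Follow the boat path to its saddle point. Of C2-C7 and O5-C4, which has come further? At the boat transition state, O5-C4 is further along than C2-C7. Now the chair path, with the same pair of bonds. At the chair transition state, O5-C4 is further along than C2-C7. And where along the path do the two saddle points stand? The transition state is central in both paths.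

Next comes the height of these saddle points. Barriers are counted from the reactant at its lowest located minimum; unless something else is named they are given in electronic energy, in the gas phase, at ωB97M-V/def2-TZVP//B3LYP-D3(BJ)/def2-SVP. In the calculation, from the chair path to the boat path the barrier in electronic energy above the reactant at its lowest located minimum at ωB97M-V/def2-TZVP//B3LYP-D3(BJ)/def2-SVP in the gas phase goes up by 4.4 kcal/mol, from 31.3 kcal/mol to 35.7 kcal/mol. With both barriers in view, the chair path is favoured over the boat path, of the paths computed.

What differs between the two saddle points? Take O5-C4, the bond that breaks. The share of its change in bond order that O5-C4 has made at the boat transition state, 68%, is larger than that at the chair transition state, 60%. Then take the synchronicity of each. Here the synchronicity at the chair transition state, 0.61, is larger than that at the boat transition state, 0.54. Alongside those two contrasts, the two paths are about the same in the mean share of their change in bond order that the two forming and breaking bonds have made and the share of its change in bond order that C2-C7 has made, all at the transition state.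

Turn now to the products, with their differing handedness at C2. The reaction energy in electronic energy between the separate, relaxed molecules of the two sides at ωB97M-V/def2-TZVP//B3LYP-D3(BJ)/def2-SVP in the gas phase on the chair path, -15.7 kcal/mol, and that on the boat path, -15.9 kcal/mol, are about the same.

How far does the gap between the barriers hang on the method? For the geometry method itself, the barrier in electronic energy above the reactant at its lowest located minimum at B3LYP-D3(BJ)/def2-SVP in the gas phase on the chair path, 25.2 kcal/mol, is lower than that on the boat path, 28.6 kcal/mol.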